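Student: Which bonds have to be made and broken in `CO[C:9](=[CH2:5])[CH2:8][O:4][C:7](N(C)C)=[S:2]>>CO[C:9]([CH2:5][S:2][C:7](N(C)C)=[O:4])=[CH2:8]`?

Tutor: S2-C5 has to form and O4-C8 has to break. The step drawn here, read from left to right, is a [3,3] rearrangement of an O-allylic thiono compound to the S-allylic thiolo compound, drawn as one step. Start with the reactant. C8 is a methylene carbon joined to O4 and to C9. C9 carries a methoxy group and is double-bonded to C5, a methylene end. O4 links C8 to C7, and C7 bears a dimethylamino group and is double-bonded to S2. The product is an open chain as well, with S2 bonded to C5 and to C7, and with O4 bonded to C7 alone. At C7, the bond C7-O4 rises to a double bond and S2-C7 drops to a single bond. At C9, the bond C8-C9 rises to a double bond and C9-C5 drops to a single bond. C8 is the methylene end of the product. At the saddle point the six reacting atoms form a ring, chair in shape. The structures are the gas-phase ones throughout, and a solvent model is laid on them in single-point calculations; the level is B3LYP-D3(BJ)/def2-SVP throughout, and the kind of energy is electronic; the zero of every barrier is the reactant at its lowest located minimum. This step has a barrier of 31.8 kcal/mol in the gas phase and one of 31.1 kcal/mol in a conductor-like polarizable continuum model of toluene: the change of medium shifts the barrier by -0.7 kcal/mol. Taking the 367 counted steps of the class together, a median shift of -0.9 kcal/mol is found, and a span of -1.3 kcal/mol to -0.3 kcal/mol for eight of ten; this step is one of the counted; it lies within that span. If a further step of this class is in question, take 0.9 kcal/mol off its barrier in the gas phase to estimate the one in the conductor-like model of toluene, in most cases within 0.6 kcal/mol, the farthest that the span runs from its median; the margin is on the shift alone, not on how true the continuum model is; with 0.6 kcal/mol of margin on 0.9 kcal/mol, eight cases of ten share the sign of the shift, while its size runs from -1.3 kcal/mol to -0.3 kcal/mol. Taking this step as the case, 31.8 kcal/mol less 0.9 kcal/mol is 30.9 kcal/mol, while the conductor-like model of toluene gives 31.1 kcal/mol; the two lie 0.2 kcal/mol apart, inside the margin; the barrier in the gas phase, left as it is, lies 0.7 kcal/mol from the value computed in the conductor-like model of toluene.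

How often such an estimate holds was counted on some computed cases of the class; for further cases it may hold less often.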